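`CC(=O)[N:2]=[S@@:9](C1OCCO1)[CH2:7][C:8](C)=[CH2:5]`

The bonds to make and break are C5-N2 and C7-S9, in the reaction `CC(=O)[N:2]=[S@@:9](C1OCCO1)[CH2:7][C:8](C)=[CH2:5]>>CC(=O)[N:2]([CH2:5][C:8](C)=[CH2:7])[S:9]C1OCCO1`. As drawn, from left to right, this step is a [2,3] rearrangement of an allyl sulfilimine to an N-allyl sulfenamide. The left-hand molecule has a sulfur, S9, drawn as a stereocentre, with a double bond to N2 and a single bond to C7. N2 carries an acetyl group. S9 also carries a dioxolane ring, attached through the carbon between the ring's two oxygens. C7 is a methylene joined to C8, and C8 bears a methyl group and a double bond to the terminal methylene C5. In the right-hand molecule C5-N2 is the new bond and C7-S9 is gone. The three-carbon allyl unit is now held through C5, with C7 as its terminal methylene. C5-C8 drops to a single bond, and C8-C7 rises to a double bond. The nitrogen-sulfur bond, double on the left, is drawn single on the right, and S9 carries no stereo mark there. The two reaction energies told here are taken between the reactant and the product, each at its lowest located minimum, as the product side's energy less the reactant side's; throughout this class one molecule becomes another; geometries, harmonic frequencies and energies are all computed at B3LYP-D3(BJ)/def2-SVP in the gas phase. This step's reaction energy: -30.3 kcal/mol in electronic energy, -29.0 kcal/mol with zero-point energy; the correction is +1.3 kcal/mol. The correction is a change in zero-point energy, the energy that every vibration keeps even at absolute zero: no molecule is gained or lost here, so the correction reflects stiffer or softer vibrations, not more or fewer of them. Taking every class together, over 17,607 computed steps in which one molecule becomes another, none larger than 26 non-hydrogen atoms, the corrections centre on a median of 0.0 kcal/mol, with four in five between -0.9 kcal/mol and +1.9 kcal/mol; for any such step of a class not counted here the rule by the count of molecules lets the electronic reaction energy stand as the estimate; margin 1.9 kcal/mol. For the 70 steps counted in this class alone the correction has a median of +1.1 kcal/mol and spans +0.6 kcal/mol to +1.3 kcal/mol in four cases of five; the step told here stands at the upper end of that range. On a further step of the class the estimate of the reaction energy with zero-point energy is its electronic reaction energy plus 1.1 kcal/mol, with a margin of 0.5 kcal/mol (how far that range reaches from its median: at least four in five of the counted steps stay within that margin); the margins told here describe the correction's spread, not the reaction energy's accuracy. This step by the count of molecules: -30.3 kcal/mol unchanged, against -29.0 kcal/mol from the calculation, a gap of 1.3 kcal/mol, inside the count's margin of 1.9 kcal/mol. By the class's rule the estimate is -30.3 kcal/mol plus 1.1 kcal/mol, or -29.2 kcal/mol: a gap of 0.2 kcal/mol to the computed -29.0 kcal/mol, inside that rule's margin of 0.5 kcal/mol; the nearer estimate is the class's.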